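`C[C:2](C)=[C:8]=O.CC(Cl)=[C:4]=[O:9]`

Four bonds are involved: C2-C4 forms, C8-O9 forms, C2-C8 drops to a single bond and C4-O9 drops to a single bond. The whole reaction is `C[C:2](C)=[C:8]=O.CC(Cl)=[C:4]=[O:9]>>C/C(Cl)=[C:4]1\[C:2](C)(C)[C:8](=O)[O:9]1`. One molecule is dimethylketene, `C[C:2](C)=[C:8]=O`. In it, three atoms stand in a row joined by two double bonds: C2, the central carbon C8, and an oxygen atom that carries no label. C2 bears two methyl groups, so both of these groups sit directly on a reacting atom. C8 bears no group beyond its two double bonds. The other molecule is methylchloroketene, `CC(Cl)=[C:4]=[O:9]`, which has the same row of three atoms. Here the central carbon is C4 and the oxygen is O9, and the reacting atoms are these two. The carbon at the far end of the row carries no label; it bears one methyl group and one chlorine atom, and it stands next to C4. One molecule thus reacts through its carbon-carbon double bond and the other through its carbon-oxygen double bond.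

The product is `C/C(Cl)=[C:4]1\[C:2](C)(C)[C:8](=O)[O:9]1`, and it contains a four-membered ring of three carbon atoms and one oxygen atom. Going round this ring, the atoms are C4, C2, C8 and O9. The two methyl groups remain on C2, which now has four single bonds: one to each methyl group, one to C4 and one to C8. C8 keeps its unlabelled oxygen as a carbonyl group and is also joined to the ring oxygen O9, which gives a cyclic ester. O9 links C8 to C4. C4 keeps its double bond to the carbon bearing the methyl group and the chlorine atom, and this double bond lies outside the ring, so both of those groups end up on an exocyclic alkene carbon.

As drawn, this reaction is a [2+2] cycloaddition of two ketenes to a 4-alkylidene beta-lactone (the diketene type); a card of that class is counted over 37 such reactions that we have computed ourselves, each with a path that joins its two ends; all of them pair two disubstituted ketenes. A barrier counts from the separated molecules; all energies are electronic, at ωB97M-V/def2-TZVP//B3LYP-D3(BJ)/def2-SVP in the gas phase. The card's median barrier is 16.9 kcal/mol, and eight of ten of its barriers lie between 12.7 kcal/mol and 23.3 kcal/mol. The card's test on itself: each member is left out in turn and given the median of the others; the mean absolute error is 3.6 kcal/mol, and 38% of the estimates lie within two kcal/mol. For this reaction the estimate, the median of the other members, is 16.8 kcal/mol. The calculation gives a barrier of 17.4 kcal/mol. That lies inside the span of the card's middle eight tenths. The estimate came out 0.6 kcal/mol too low, a miss smaller than the card's mean error of 3.6 kcal/mol. At the saddle point, C2-C4 measures 1.76 Å to 2.11 Å in eight of ten of the card's reactions, 1.99 Å by the card's estimate and 1.73 Å in the calculation; C8-O9 measures 2.18 Å to 2.48 Å in eight of ten of the card's reactions, 2.35 Å by the card's estimate and 2.52 Å in the calculation. Judged by how far the bond changes have come, the transition state is early.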